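`C/[CH:8]=[CH:1]/[CH-:3][N+:6]#[C:9]c1ccc(Br)cc1>>C[C@@H:8]1[CH:1]=[CH:3][N:6]=[C:9]1c1ccc(Br)cc1`

`C/[CH:8]=[CH:1]/[CH-:3][N+:6]#[C:9]c1ccc([N+](=O)[O-])cc1>>C[C@@H:8]1[CH:1]=[CH:3][N:6]=[C:9]1c1ccc([N+](=O)[O-])cc1`

Taken from left to right as drawn, each of the two reactions is a 1,5-electrocyclisation of a C-vinyl nitrile ylide.

The 4-bromophenyl member and the 4-nitrophenyl member share one backbone: the chain C8, C1, C3, N6, C9, with a methyl group on C8. On the left-hand side of each, this chain is open, with a formal minus charge on C3 and a formal plus charge on N6. A double bond joins C8 and C1 there, and a triple bond joins N6 and C9. The right-hand side of each is a five-membered ring with one nitrogen in it. Those two formal charges of the chain are gone from that ring. The new bond is C9-C8, and it closes the ring. C1-C8 drops to a single bond, and C3-C1 rises to a double bond. N6-C9 is drawn as a double bond on the right-hand side, in place of the triple bond on the left. No link between two atoms of the chain is lost outright. The one group that is changed is the substituent on the phenyl ring: a bromine atom in the 4-bromophenyl member, a nitro group in the 4-nitrophenyl member. On both sides of both reactions, the phenyl ring is attached directly to C9, an atom whose bonds change. The changed substituent stands further off, at the ring position opposite that attachment.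

The structures of reactants and products were optimised once, at B3LYP-D3(BJ)/def2-SVP, and both levels use them; gas phase and electronic energy are common to the four reaction energies; which member has the lower, that is the more negative, reaction energy is said only for differences above 1.0 kcal/mol; both reaction energies are defined alike: the difference between the reactant and the product, each at its lowest located minimum, with the left-hand side subtracted.

The reaction energies at B3LYP-D3(BJ)/def2-SVP are -39.4 kcal/mol (the 4-bromophenyl member) and -39.5 kcal/mol (the 4-nitrophenyl member); with a difference of 0.1 kcal/mol no lower member is named.

For the reaction energy at ωB97M-V/def2-TZVP the calculation returns -48.5 kcal/mol for the 4-bromophenyl member and -50.2 kcal/mol for the 4-nitrophenyl member: the 4-nitrophenyl member is lower in reaction energy by 1.7 kcal/mol.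

The difference, the 4-nitrophenyl member's reaction energy less the 4-bromophenyl member's, is itself a reaction energy: that of a formal exchange, the 4-nitrophenyl member's reaction run forwards and the 4-bromophenyl member's run backwards.

As the level changes, the 4-bromophenyl member's reaction energy shifts by -9.1 kcal/mol, the 4-nitrophenyl member's by -10.7 kcal/mol; the difference was -0.1 kcal/mol and becomes -1.7 kcal/mol: a change of 1.6 kcal/mol.

The count for this class covers 121 pairs built from 108 reactions: a pair's difference changes by a median of 0.7 kcal/mol, against 8.6 kcal/mol for a reaction energy alone, both as sizes; in eight pairs out of ten the change is 1.2 kcal/mol or less; a lower member is named at B3LYP-D3(BJ)/def2-SVP in 82 pairs; at ωB97M-V/def2-TZVP that member stays lower in 77, gives way in none, and the call is too close in 5; this pair is one of the pairs counted for the class.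

For a pair of the class that was not counted, the difference at B3LYP-D3(BJ)/def2-SVP serves as the estimate at ωB97M-V/def2-TZVP, to within 1.2 kcal/mol eight times out of ten; the ranking is kept in 77 of 82 ranked pairs; a difference changes by 0.7 kcal/mol in the median, a reaction energy on its own shifts by 8.6 kcal/mol: at least twice as much; the counts compare one setting with the other and give no verdict on either level.

The rule, applied to this pair, misses by 1.6 kcal/mol, outside the 1.2 kcal/mol allowed; the call is too close at B3LYP-D3(BJ)/def2-SVP; at ωB97M-V/def2-TZVP the lower reaction energy belongs to the 4-nitrophenyl member.

How often such an estimate holds was counted on some computed cases of the class; for further cases it may hold less often.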